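`CCC(CC)c1cc(C)n2c1c(=O)[n:6]([CH2:3]C)[c:7](-[c:9]1[cH:1]cc(OC)c[c:5]1[Cl:8])[n:2]2`

I start at the far end, at the carbon that carries two ethyl groups. It sits on a five-membered ring, which also bears a methyl group. That ring is fused to a six-membered ring through a bridgehead nitrogen. I walk on past the carbonyl to N6, which carries an ethyl group, and then reach C7, flanked by N6 and N2. C7 holds a benzene ring at C9. A chlorine sits on that ring, and a methoxy group sits on the carbon opposite C9. The motion is a rotation around the bond between two aromatic rings, by way of the flat form. Of the four atoms beside the axis, C1 bears a hydrogen, C5 bears a chlorine, N2 is bare and N6 bears a methylene carbon. Going through the plane brings C5 past N2 and C1 past N6. My numbers all come from one place. OrbMol v2 (a neural network potential) provided the energies and coordinates.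

The forecaster saw the chlorine on C5 and the ethyl group on N6 and judged that the two could not share one plane at the start, and that the neighbouring carbonyl held the ethyl group in place, leaving it no room to lean away. The rings were therefore taken to sit steeply twisted, yet short of perpendicular, with some leftover conjugation and a lean of the chlorine toward N2 holding them off a full right angle. The flat form in question looked like the better of the two planar arrangements, because the large chlorine faced the bare nitrogen and the small hydrogen faced the ethyl group. It still carried two penalties in the forecaster's reckoning: Cl8 met the lone pair on N2, with electrostatic repulsion and mild crowding, and H1 pressed against the methylene of the ethyl group, whose methyl turned out of plane while its hydrogens still clashed. The second penalty was rated the heavier. Little came back from conjugation in the flat form, as the ring was electron-poor, and bond angles could splay only a little, though some ring bending eased part of the strain. The forecaster settled on a moderate barrier.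

Now I turn to the calculation. The potential stands in for ωB97M-V with def2-TZVPD. How far do the rings turn along the way? At the saddle point the angle between the two ring planes comes to 11°; it is about 80° in the first minimum and about 85° in the second minimum. The guess for the twist at the start, 75°, lay about 5° too narrow. What does the passage itself look like? The dihedral angle C5-C9-C7-N6 measures -167° in the transition state. Where C5 passes N2, the nearest approach is Cl8···N2 at 2.78 Å. Where C1 passes N6, the nearest approach is H1···H3 at 1.80 Å. The angle C9-C7-N2 is 116° in the first minimum, 114° at the saddle and 116° in the second minimum. C9-C7 reads 1.50 Å at the saddle point, against 1.49 Å in the first minimum and 1.49 Å in the second minimum. Barriers count from the starting form, as gas-phase electronic energy. I get an 18.3 kcal/mol barrier. A single starting conformer lies behind the barrier. For the barrier the guess was 10.0 kcal/mol, 8.3 kcal/mol too low. The end minus the start comes to 0.8 kcal/mol, and the two count as level. Only this passage was computed, not the one that brings C5 past N6.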